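The bonds to be made in `O=[C:3]=[CH2:7].CSC=[C:6]=[O:9]>>CS/C=[C:6]1/[CH2:7][C:3](=O)[O:9]1` are C7-C6 and C3-O9. C7-C3 drops to a single bond, and C6-O9 drops to a single bond. No bond breaks outright: each labelled atom keeps its old neighbour and gains a new one.

Which atom comes from which molecule? C3 and C7 belong to the plain ketene `[CH2:7]=[C:3]=O`: C7 is its methylene end, and C3 is the carbon double-bonded to C7 and to an oxygen. C6 and O9 belong to the substituted ketene `CSC=[C:6]=[O:9]`: O9 is its oxygen, and C6 is the carbon double-bonded to O9 and to a second carbon, which bears one hydrogen and the methylthio group.

What does each molecule put into the new bonds? The plain ketene offers its carbon-carbon double bond, C7-C3, and the substituted ketene offers its carbon-oxygen double bond, C6-O9. The two other double bonds stay as drawn: the carbon-oxygen double bond at C3 and the carbon-carbon double bond at C6 are still there in the product `CS/C=C1/CC(=O)O1`. The sulfur atom and its methyl group stand outside every bond that changes.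

What ring does this make? C7 is joined to C6 and to C3, and O9 is joined to C6 and to C3, so C6, C7, C3 and O9 close a ring of four atoms as drawn. The product is a four-membered lactone: C3 is its carbonyl carbon, bonded to the ring oxygen O9, and C7 is a methylene group in the ring between C3 and C6. C6 carries the double bond outside the ring, towards the carbon bearing the methylthio group.

How high is the barrier of this step? No structure was relaxed in a solvent: each number there rests on single points at the gas-phase geometries and is set against the gas phase; energies are electronic, at B3LYP-D3(BJ)/def2-SVP, the barrier counted from the complex of the two partners; 0.5 kcal/mol or less counts as about the same. The calculation finds a barrier of 22.9 kcal/mol in the gas phase for this step.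

In acetonitrile the conductor-like model lowers the barrier by 7.5 kcal/mol and SMD lowers it by 8.0 kcal/mol. In toluene the conductor-like model lowers the barrier by 3.8 kcal/mol and SMD lowers it by 3.8 kcal/mol. In the conductor-like model the barrier comes out 3.7 kcal/mol lower in acetonitrile than in toluene.

The charges are IAO charges. The labelled atoms as drawn are C3, C6, C7 and O9: C7-C6 and C3-O9 form at them, and C7-C3 and C6-O9 each drop to a single bond. The labelled atoms bear about as much charge, whatever its sign, at the transition state as at the reactant end of the path. In every 100 steps computed alike whose labelled atoms bear about as much charge, signs aside, at the transition state, acetonitrile in the conductor-like model lowers the barrier in 48, raises it in 17 and leaves it about the same in 35: this step belongs to the 48 with the lower barrier; in SMD acetonitrile lowers this step's barrier.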